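`C[C:7](C)=[C:6]=O.CC(C)[CH:9]=[O:3]`

Two methyl groups sit on C7, which is double-bonded to C6, and C6 carries its oxygen by a second double bond. In the other partner, C9 bears an isopropyl group and one hydrogen, and it is double-bonded to O3. The two molecules are `C[C:7](C)=[C:6]=O` and `CC(C)[CH:9]=[O:3]`.

What must change between them? Two bonds form: C7-C9 and C6-O3. C7-C6 drops to a single bond. C9-O3 drops to a single bond as well. The four atoms end up joined in one ring, and the product `CC(C)[C@H]1OC(=O)C1(C)C` holds a four-membered ring.

Which contact should come first, and what should the path look like? The forecaster reasoned that C6 was strongly electrophilic. It judged O3 to be the best nucleophile on its partner. The forecaster expected O3 to reach toward C6 first. It argued that the groups on C7 and C9 would keep the C7-C9 contact long, so that C6-O3 would change before C7-C9.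

The forecaster pictured one continuous stage with no intermediate on the way. It reasoned that one bond would be largely made and that the other would be only starting. The forecaster concluded that the transition state would be central. It reasoned that a forced ring closure between two substituted partners would raise the barrier. The forecaster assumed that the lack of a catalyst or polar medium would add to the barrier as well.

Two conventions are needed before the path can be followed. Energies are given in electronic energy at B3LYP-D3(BJ)/def2-SVP in the gas phase, unless something else is named, and a barrier is counted from the complex of the two partners. In the same way, by bond order is meant the Wiberg bond order in the IAO basis.

What is there to look at in the molecule on the climb? The two contacts that become the new bonds, each with its distance and its bond order. At 25% of the stretch of the path in which the bonds change the electronic energy at B3LYP-D3(BJ)/def2-SVP in the gas phase is 25.8 kcal/mol above the complex of the two partners, with C7-C9 at 2.41 Å (bond order 0.21), C6-O3 at 1.90 Å (0.32).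

How high is the top of the climb? For the transition state the calculation gives a barrier of 26.4 kcal/mol in electronic energy above the complex of the two partners at B3LYP-D3(BJ)/def2-SVP in the gas phase. Beside it stands a barrier of 28.3 kcal/mol in electronic energy above the complex of the two partners at ωB97M-V/def2-TZVP//B3LYP-D3(BJ)/def2-SVP in the gas phase. The blind forecast of 32.0 kcal/mol for the barrier in electronic energy above the complex of the two partners at B3LYP-D3(BJ)/def2-SVP in the gas phase came out 5.6 kcal/mol too high.

Where on the path does this top lie? The transition state comes at 30% of the stretch of the path in which the bonds change. As to its position, the blind forecast that the transition state would be central does not hold: judged by how far the bond changes have come, the transition state is early.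

Do the two new bonds change together or one after the other? The midpoint of each bond is the place to look. C7-C9 is half changed at 41% of the stretch of the path in which the bonds change, and C6-O3 is half changed at 35% of that stretch. The blind forecast that C6-O3 would change before C7-C9 along the path has the numbers leaning in its favour: they put C6-O3 ahead, though not by enough on every measure for a firm call.

What remains to be seen at the product end? The same two contacts, now inside the ring. At 99% of the stretch of the path in which the bonds change the electronic energy at B3LYP-D3(BJ)/def2-SVP in the gas phase is 14.0 kcal/mol below the complex of the two partners, with C7-C9 at 1.61 Å (bond order 0.92), C6-O3 at 1.38 Å (0.99).

And what shape does the whole path have? The blind forecast that the path would run in one stage holds: along the path the bonds change in one stage.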